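Note to self, start from the drawing: `O=C[C:8]([CH:1]=[CH2:3])=[CH2:2].c1cc(C[CH:6]=[O:7])ccn1>>O=C[C:8]1=[CH:1][CH2:3][C@H:6](Cc2ccncc2)[O:7][CH2:2]1`. C8 carries the formyl group and is bonded to the methylene end C2 and to C1. C1 is double-bonded to the methylene end C3. In the other molecule C6 is the aldehyde carbon, bonded to O7 and to a methylene group that carries the pyridine ring. Two bonds form, C3-C6 and C2-O7. C1-C8 rises to a double bond, while C3-C1, C8-C2 and C6-O7 each drop to a single bond. The product ring has six members, one of them oxygen, and the formyl group stays on it.

The step drawn here, read from left to right, is a hetero-Diels-Alder reaction of a diene with a heterodienophile.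

The forecaster reasoned that the formyl group would lower the electron density of the diene. It judged an electron-poor diene and an electron-poor carbonyl to be a poorly matched pair. It also assumed that carbonyl dienophiles would be reluctant partners without activation. The forecaster concluded that both points would push the barrier up. For the energy of the step, the forecaster reasoned that two pi bonds would be traded for two sigma bonds, one of them a strong carbon-oxygen bond. It expected conjugation with the formyl group to stay in the ring, so it judged the step to run downhill. It reasoned that losing the carbonyl pi bond should cost more than losing a carbon-carbon pi bond, so it expected less energy released than from an all-carbon pairing.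

Convention for these notes: energies are given in electronic energy at ωB97M-V/def2-TZVP//B3LYP-D3(BJ)/def2-SVP in the gas phase and a barrier is counted from the separated molecules, unless something else is named. The endo transition state, where the reacting atoms form a ring of six atoms, has a barrier of 19.3 kcal/mol at ωB97M-V/def2-TZVP//B3LYP-D3(BJ)/def2-SVP in the gas phase, in electronic energy, above the separated molecules.

The blind forecast of 28.0 kcal/mol for the barrier in electronic energy above the separated molecules at ωB97M-V/def2-TZVP//B3LYP-D3(BJ)/def2-SVP in the gas phase came out 8.7 kcal/mol too high.

Now the same saddle point in other kinds of energy. Zero-point energy comes in with a barrier of 21.7 kcal/mol at ωB97M-V/def2-TZVP//B3LYP-D3(BJ)/def2-SVP in the gas phase, in electronic energy with zero-point energy, above the separated molecules. Enthalpy brings a barrier of 20.6 kcal/mol at ωB97M-V/def2-TZVP//B3LYP-D3(BJ)/def2-SVP in the gas phase, in enthalpy, above the separated molecules. Free energy gives a barrier of 36.5 kcal/mol at ωB97M-V/def2-TZVP//B3LYP-D3(BJ)/def2-SVP in the gas phase, in free energy (harmonic, 1 atm), above the separated molecules. Treating the low modes differently leaves a barrier of 36.7 kcal/mol at ωB97M-V/def2-TZVP//B3LYP-D3(BJ)/def2-SVP in the gas phase, in free energy (low modes after Grimme, 1 atm), above the separated molecules.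

The standard state of a free energy says at what reference each species is taken; for dissolved molecules that reference is a fixed molar concentration. Changing it brings a barrier of 34.6 kcal/mol at ωB97M-V/def2-TZVP//B3LYP-D3(BJ)/def2-SVP in the gas phase, in free energy (harmonic, 1 M), above the separated molecules. The low-mode treatment on that footing has a barrier of 34.9 kcal/mol at ωB97M-V/def2-TZVP//B3LYP-D3(BJ)/def2-SVP in the gas phase, in free energy (low modes after Grimme, 1 M), above the separated molecules.

Next, where the count starts. The two partners also form a complex, a minimum at the reactant end of the path. Counted from there, the saddle point stands at a barrier of 26.9 kcal/mol at ωB97M-V/def2-TZVP//B3LYP-D3(BJ)/def2-SVP in the gas phase, in electronic energy, above the complex of the two partners. The free-energy counterpart is a barrier of 31.9 kcal/mol at ωB97M-V/def2-TZVP//B3LYP-D3(BJ)/def2-SVP in the gas phase, in free energy (harmonic, 1 atm), above the complex of the two partners. With the other low-mode treatment it is a barrier of 30.9 kcal/mol at ωB97M-V/def2-TZVP//B3LYP-D3(BJ)/def2-SVP in the gas phase, in free energy (low modes after Grimme, 1 atm), above the complex of the two partners.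

Now where the step leads. The step has a -33.0 kcal/mol reaction energy at ωB97M-V/def2-TZVP//B3LYP-D3(BJ)/def2-SVP in the gas phase, in electronic energy, between the separate, relaxed molecules of the two sides.

The blind forecast of -21.0 kcal/mol for the reaction energy in electronic energy between the separate, relaxed molecules of the two sides at ωB97M-V/def2-TZVP//B3LYP-D3(BJ)/def2-SVP in the gas phase came out 12.0 kcal/mol too high.

The path has a -17.2 kcal/mol reaction energy at ωB97M-V/def2-TZVP//B3LYP-D3(BJ)/def2-SVP in the gas phase, in electronic energy, between the minima at the two ends of the path. The geometry level gives a -16.5 kcal/mol reaction energy at B3LYP-D3(BJ)/def2-SVP in the gas phase, in electronic energy, between the minima at the two ends of the path.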